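`C[C:7]1=[CH:9]C[CH:5]=[CH:4]1.FC(F)(F)[CH:6]=[O:1]>>C[C:7]1=[CH:4][C@@H:5]2C[C@H:9]1[C@@H:6](C(F)(F)F)[O:1]2`

`N#C[C:7]1=[CH:9]C[CH:5]=[CH:4]1.FC(F)(F)[CH:6]=[O:1]>>N#C[C:7]1=[CH:4][C@H:5]2C[C@@H:9]1[C@H:6](C(F)(F)F)[O:1]2`

Read from left to right, both reactions drawn here are of one class: each is a hetero-Diels-Alder reaction of a diene with a heterodienophile.

In the methyl member and the cyano member alike, the heterodienophile is trifluoroacetaldehyde, whose carbonyl carbon C6 carries the trifluoromethyl group and is double-bonded to O1. The diene in each is a five-membered carbon ring with the double bonds C7-C9 and C4-C5 and a methylene carbon linking C9 and C5. Two bonds form in both members: C9-C6 joins one end of the diene to the carbonyl carbon, and C5-O1 joins the other end to the oxygen. No bond breaks outright. The C6-O1 bond drops to a single bond, as do C9-C7 and C4-C5, and C7-C4 rises to a double bond. The one group that is changed sits on C7: the methyl member carries a methyl group there, the cyano member a cyano group. C7 is an inner carbon of the diene; it takes on no new bond partner and stands next to C9, which does. Each product is a bridged bicycle: a six-membered ring of O1, C6, C9, C7, C4 and C5, spanned by the methylene carbon between C5 and C9, with the varied group on the double bond C7-C4.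

A gap is called only where it is larger than 1.0 kcal/mol; both members' barriers are counted from the separated molecules; each structure is the one optimised in the gas phase, with the solvent model added by a single-point calculation; electronic energy and the level B3LYP-D3(BJ)/def2-SVP apply to every barrier here. The members are compared by their exo transition states, and the endo ones are left out.

In the gas phase the calculation gives 5.6 kcal/mol for the methyl member and 9.9 kcal/mol for the cyano member: the two lie 4.3 kcal/mol apart, and the methyl member has the lower barrier.

The methyl member's barrier stands at 4.6 kcal/mol and the cyano member's at 10.2 kcal/mol in a conductor-like polarizable continuum model of toluene, a gap of 5.6 kcal/mol with the methyl member as the lower.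

Going from the gas phase to the conductor-like model of toluene, the barrier of the methyl member moves by -1.0 kcal/mol, that of the cyano member by +0.3 kcal/mol; with its sign, as the cyano member's barrier less the methyl member's, the gap reads +4.3 kcal/mol and then +5.6 kcal/mol: a move of 1.3 kcal/mol.

Taking the counted pairs of the class together, 507 pairs of 515 reactions, barriers move by 0.5 kcal/mol in the median, gaps by 0.3 kcal/mol, each taken without its sign; in eight of ten pairs the gap moves by 0.7 kcal/mol at most; among the 355 pairs with a called gap in the gas phase the order is the same in the conductor-like model of toluene for 337, the other way round for none and too close to call for 18; this pair is among those counted.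

With a further pair of the class in view, the gap in the conductor-like model of toluene is usually found within 0.7 kcal/mol of the gap in the gas phase; against a gap's 0.3 kcal/mol, a barrier's own median move is 0.5 kcal/mol: more, but not twice as much; none of these numbers says how accurate the continuum model is.

The gap of this pair moves by 1.3 kcal/mol, which lies beyond the 0.7 kcal/mol that covers eight cases of ten; the order of the two holds, with the methyl member the lower in the gas phase as in the conductor-like model of toluene.

How often such an estimate holds was counted on some computed cases of the class; for further cases it may hold less often.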